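Read from the drawing, the reaction `Clc1ccccc1[N:7]=[N+:1]=[N-:3].C[Se][CH:9]=[CH2:5]>>C[Se][C@H:9]1[N:7](c2ccccc2Cl)[N:1]=[N:3][CH2:5]1` places a chlorinated aryl ring on N7, one end of the azide chain N7, N1, N3, and a methylselanyl group on C9 of the alkene. The chlorine sits on the ring carbon next to the one bonded to N7. N3 carries no substituent, and C5 is a bare methylene end. Two bonds form: N7-C9 joins the two substituted atoms, and N3-C5 joins the two unsubstituted ones. C9-C5 drops to a single bond, and N7-N1 drops to a single bond.

The step drawn here, read from left to right, is a 1,3-dipolar cycloaddition of an azide to an alkene.

From the structures one would expect a cost on the way up, since the azide would have to bend and the alkene would have to pyramidalize. The forecaster reasoned that the selenium lone pair should push electron density into the double bond toward C5. C5 should then seek the electrophilic end of the azide at N3, while the nucleophilic N7 should be matched with C9. The forecaster judged this polarity match to be good but the closed-shell interaction to be only moderately favorable. It expected a barrier below that of an unactivated alkene. For the energy of the whole step, the forecaster reasoned that one carbon-carbon pi bond and one nitrogen-nitrogen pi bond would be traded for two new sigma bonds. It assumed that the selenium group would neither stabilize the product specially nor destabilize the alkene much. It expected an exothermic step on the electronic scale.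

Turning to the calculation, unless something else is named, an energy here is an electronic energy at ωB97M-V/def2-TZVP on geometries from B3LYP-D3(BJ)/def2-SVP in the gas phase and a barrier is counted from the separated molecules. The saddle point of the step comes out with a barrier of 17.8 kcal/mol in electronic energy above the separated molecules at ωB97M-V/def2-TZVP//B3LYP-D3(BJ)/def2-SVP in the gas phase. The blind forecast of 18.5 kcal/mol for the barrier in electronic energy above the separated molecules at ωB97M-V/def2-TZVP//B3LYP-D3(BJ)/def2-SVP in the gas phase turned out 0.7 kcal/mol too high, which counts as a hit.

Zero-point energy enters next, with a barrier of 18.8 kcal/mol in electronic energy with zero-point energy above the separated molecules at ωB97M-V/def2-TZVP//B3LYP-D3(BJ)/def2-SVP in the gas phase. Enthalpy comes after it, with a barrier of 18.3 kcal/mol in enthalpy above the separated molecules at ωB97M-V/def2-TZVP//B3LYP-D3(BJ)/def2-SVP in the gas phase. At B3LYP-D3(BJ)/def2-SVP in the gas phase, enthalpy in place of electronic energy moves the barrier, counted from the separated molecules, by 0.5 kcal/mol: the two values count as about the same. Free energy is the next kind, with a barrier of 31.4 kcal/mol in free energy (harmonic, 1 atm) above the separated molecules at ωB97M-V/def2-TZVP//B3LYP-D3(BJ)/def2-SVP in the gas phase. At B3LYP-D3(BJ)/def2-SVP in the gas phase, free energy (harmonic, 1 atm) in place of electronic energy raises the barrier, counted from the separated molecules, by 13.6 kcal/mol.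

The treatment of low modes after Grimme places each vibration's entropy between that of a harmonic oscillator and that of a free rotor, closer to the rotor the softer the vibration, while zero-point energy and enthalpy stay harmonic. That treatment gives a barrier of 32.8 kcal/mol in free energy (low modes after Grimme, 1 atm) above the separated molecules at ωB97M-V/def2-TZVP//B3LYP-D3(BJ)/def2-SVP in the gas phase. The standard state is the last choice to make. Under the molar state the harmonic treatment stands at a barrier of 29.5 kcal/mol in free energy (harmonic, 1 M) above the separated molecules at ωB97M-V/def2-TZVP//B3LYP-D3(BJ)/def2-SVP in the gas phase. The low-mode treatment under that state stands at a barrier of 30.9 kcal/mol in free energy (low modes after Grimme, 1 M) above the separated molecules at ωB97M-V/def2-TZVP//B3LYP-D3(BJ)/def2-SVP in the gas phase.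

All of these count from the separated molecules. The complex of the two partners offers a second zero, and there the step shows a barrier of 23.1 kcal/mol in electronic energy above the complex of the two partners at ωB97M-V/def2-TZVP//B3LYP-D3(BJ)/def2-SVP in the gas phase. The same zero carries over to the low-mode treatment, where the step shows a barrier of 24.9 kcal/mol in free energy (low modes after Grimme, 1 M) above the complex of the two partners at ωB97M-V/def2-TZVP//B3LYP-D3(BJ)/def2-SVP in the gas phase. How far apart do the two zeros lie? Counted from the complex of the two partners the barrier in electronic energy at B3LYP-D3(BJ)/def2-SVP in the gas phase is 7.9 kcal/mol higher than counted from the separated molecules. The depth of the complex is no sharp number here: in a double-zeta basis close partners borrow each other's basis functions, and that lowers both the complex and the transition state by a few kcal/mol against the separated molecules.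

The step delivers a reaction energy of -31.8 kcal/mol in electronic energy between the separate, relaxed molecules of the two sides at ωB97M-V/def2-TZVP//B3LYP-D3(BJ)/def2-SVP in the gas phase. The blind forecast of -31.0 kcal/mol for the reaction energy in electronic energy between the separate, relaxed molecules of the two sides at ωB97M-V/def2-TZVP//B3LYP-D3(BJ)/def2-SVP in the gas phase turned out 0.8 kcal/mol too high, which counts as a hit. The path itself spans a reaction energy of -26.5 kcal/mol in electronic energy between the minima at the two ends of the path at ωB97M-V/def2-TZVP//B3LYP-D3(BJ)/def2-SVP in the gas phase. The same two minima show a reaction energy of -21.9 kcal/mol in electronic energy between the minima at the two ends of the path at B3LYP-D3(BJ)/def2-SVP in the gas phase.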